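`Fc1cc(F)cc([CH2:2][OH:3])c1.C1CC1[N:4]=[CH2:8]`

We have two alcohols on the board, and in each a group sits directly on the carbinol carbon C2: a 3,5-difluorophenyl ring in one member, a 1,3-dioxolan-2-yl ring in the other. Here they are as drawn: `Fc1cc(F)cc([CH2:2][OH:3])c1.C1CC1[N:4]=[CH2:8]>>Fc1cc(F)cc([CH:2]=[O:3])c1.C1CC1[NH:4][CH3:8]` and `C1COC([CH2:2][OH:3])O1.C1CC1[N:4]=[CH2:8]>>C1COC([CH:2]=[O:3])O1.C1CC1[NH:4][CH3:8]`. Both alcohols meet the same imine, `[CH2:8]=[N:4]C1CC1`, with a cyclopropyl group on N4 and a methylene end at C8. So the change stands on an atom that gives up a bond in this step. Two bonds form, H2-C8 and H3-N4, and two break, H2-C2 and O3-H3, while C2-O3 rises to a double bond and C8-N4 drops to a single bond.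

From these structures the forecaster reasoned that C2 would lose electron density and take on partial positive character on its way to a carbonyl carbon. The forecaster argued that the two oxygens of the 1,3-dioxolan-2-yl group would pull density inductively from C2 and would return none by conjugation. The forecaster thought that the aryl ring would conjugate with the forming carbonyl and would spread the developing charge. The two meta fluorines were expected to blunt that help without removing it. The forecaster concluded that the 3,5-difluorophenyl member would have the lower barrier by a clear margin.

Unless the sentence names something else, read every energy as electronic energy at ωB97M-V/def2-TZVP on geometries from B3LYP-D3(BJ)/def2-SVP in the gas phase and every barrier as measured from the separated molecules. The blind forecast that the 3,5-difluorophenyl member would have the lower barrier holds: the barrier in electronic energy above the separated molecules at ωB97M-V/def2-TZVP//B3LYP-D3(BJ)/def2-SVP in the gas phase for the 1,3-dioxolan-2-yl member, 29.7 kcal/mol, is higher than that for the 3,5-difluorophenyl member, 27.6 kcal/mol. In the calculation, the barrier in electronic energy above the separated molecules at ωB97M-V/def2-TZVP//B3LYP-D3(BJ)/def2-SVP in the gas phase of the 3,5-difluorophenyl member lies 2.1 kcal/mol below that of the 1,3-dioxolan-2-yl member. On the size of that gap, the blind forecast of 2.5 kcal/mol for the gap by which the 3,5-difluorophenyl member would lie below the other, both barriers taken in electronic energy above the separated molecules at ωB97M-V/def2-TZVP//B3LYP-D3(BJ)/def2-SVP in the gas phase, came out 0.4 kcal/mol too large, which counts as a hit.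

Now we walk through the two saddle points bond by bond, with charges in view, and the bond orders are of Wiberg's kind, in the IAO basis and the charges are IAO charges, at B3LYP-D3(BJ)/def2-SVP. We start at C2, where the group sits, with the bond that H2 leaves. The two members are about the same in the H2-C2 distance, the charge on H2, the charge on H3, the charge on C8 and the charge on N4, all at the transition state. At the other end of that transfer, H2-C8 at the transition state of the 1,3-dioxolan-2-yl member, 1.53 Å, is longer than that bond at the transition state of the 3,5-difluorophenyl member, 1.49 Å. Within each member, H2-C2 and H2-C8 are about equally far along at the transition state of the 3,5-difluorophenyl member, and H2-C2 and H2-C8 are about equally far along at the transition state of the 1,3-dioxolan-2-yl member.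

Now H3, the other hydrogen in motion. O3-H3 at the transition state of the 3,5-difluorophenyl member, 1.32 Å, is shorter than that bond at the transition state of the 1,3-dioxolan-2-yl member, 1.39 Å, and H3-N4 at the transition state of the 3,5-difluorophenyl member, 1.17 Å, is longer than that bond at the transition state of the 1,3-dioxolan-2-yl member, 1.13 Å. At the transition state of the 3,5-difluorophenyl member, O3-H3 and H3-N4 are about equally far along, and at the transition state of the 1,3-dioxolan-2-yl member, O3-H3 and H3-N4 are about equally far along. Setting the two transfers against each other, O3-H3 is further along than H2-C8 at the transition state of the 3,5-difluorophenyl member, and at the transition state of the 1,3-dioxolan-2-yl member, O3-H3 is further along than H2-C8. Along the path, the transition state is central in both members. Back at the carbinol carbon, the charge on C2 at the transition state of the 3,5-difluorophenyl member, 0.08 e, is more positive than that at the transition state of the 1,3-dioxolan-2-yl member, 0.05 e.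

Where does each step end? Each gives an aldehyde, `O=Cc1cc(F)cc(F)c1` in one member and `O=CC1OCCO1` in the other, along with the amine `CNC1CC1`. The reaction energy in electronic energy between the separate, relaxed molecules of the two sides at ωB97M-V/def2-TZVP//B3LYP-D3(BJ)/def2-SVP in the gas phase for the 3,5-difluorophenyl member, -8.6 kcal/mol, is lower than that for the 1,3-dioxolan-2-yl member, -0.3 kcal/mol.

Does the O3-H3 distance at the transition state go along with the barrier in this pair?

In this pair the lower barrier in electronic energy above the separated molecules at ωB97M-V/def2-TZVP//B3LYP-D3(BJ)/def2-SVP in the gas phase goes with the shorter O3-H3 distance at the transition state.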